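A: What did the forecaster have to go on? The drawn structures, the list of bonds that change, the method and the medium. No energy, no length, no bond order.

B: Then let us start where it started. What do the structures say?

A: The reactant is `FC(F)(F)/[CH:5]=[CH:9]/[O:2][CH2:1][CH:8]=[CH2:6]` and the product is `FC(F)(F)[C@@H:5]([CH2:6][CH:8]=[CH2:1])[CH:9]=[O:2]`. C5-C6 forms and O2-C1 breaks. C9-O2 rises to a double bond, and so does C1-C8. C5-C9 drops to a single bond, likewise C8-C6. The trifluoromethyl group stands on C5.

B: Six reacting atoms, then, closing a ring of six at the saddle point, and it is a chair. How did the reasoning go from there?

A: The forecaster reasoned that the trifluoromethyl group would pull electron density from the carbon that has to attack. It expected bond making to trail bond breaking for that reason. The carbon-oxygen bond should therefore be clearly stretched, and the new carbon-carbon contact should still be long.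

B: And the barrier?

A: The forecaster thought that the change of an enol ether into a carbonyl would push the reaction along. It also reasoned that the trifluoromethyl group would stabilise the saturated carbon on which it ends up. So it expected a barrier close to the usual value for this kind of rearrangement, perhaps a touch beneath it.

B: Where along the path would the saddle point lie?

A: The forecaster argued that one bond would be substantially broken and the other only partly formed, and that the energy release would be moderate. From this it guessed a central position.

B: Now the optimised geometry. How long is the new carbon-carbon contact?

A: The saddle point has C5-C6 at 2.35 Å at the transition state, against C5-C6 at 1.55 Å at the product end of the path. The blind forecast of 2.32 Å for C5-C6 at the transition state came out 0.03 Å too short, which counts as a hit.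

B: And the bond to oxygen?

A: It starts with O2-C1 at 1.43 Å at the reactant end of the path, and the calculation finds O2-C1 at 1.93 Å at the transition state. On that length, the forecast of 1.95 Å for O2-C1 came out 0.02 Å too long, which counts as a hit.

B: Lengths are one gauge. What do the bond orders tell?

A: A word on definitions: the charges are IAO charges and the bond orders are of Wiberg's kind, in the IAO basis, at B3LYP-D3(BJ)/def2-SVP. The computed structure shows a bond order of 0.30 for C5-C6 at the transition state and a bond order of 0.42 for O2-C1. Counted as progress, C5-C6 has covered 31% of the way to its product bond order, and O2-C1 has covered 55% of the way to its product bond order.

B: What about the two as a pair?

A: On average the two forming and breaking bonds stand at 43% of their change in bond order. As for the place of the saddle point, the blind forecast that the transition state would be central holds: this is a central transition state.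

B: That leaves the energy. By which convention?

A: Here barriers are counted from the minimum at the reactant end of the path; unless something else is named they are given in electronic energy with zero-point energy, in the gas phase, at ωB97M-V/def2-TZVP//B3LYP-D3(BJ)/def2-SVP. Between the two ends, the path has a reaction energy in electronic energy with zero-point energy between the minima at the two ends of the path at ωB97M-V/def2-TZVP//B3LYP-D3(BJ)/def2-SVP in the gas phase that comes to -16.1 kcal/mol.

B: How high is the climb?

A: The rearrangement faces a 30.9 kcal/mol barrier in electronic energy with zero-point energy above the minimum at the reactant end of the path at ωB97M-V/def2-TZVP//B3LYP-D3(BJ)/def2-SVP in the gas phase. The blind forecast of 29.0 kcal/mol for the barrier in electronic energy with zero-point energy above the minimum at the reactant end of the path at ωB97M-V/def2-TZVP//B3LYP-D3(BJ)/def2-SVP in the gas phase came out 1.9 kcal/mol too low, which counts as a hit.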